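`C[N-:8][N+:3]#[C:5]C(F)(F)F.CCC[CH:4]=[CH2:9]`

Start with the ring of five atoms in which the bonds change: C5, N3, N8, C9 and C4, joined in that order and closed back to C5. Where do these atoms come from? Three of them belong to `C[N-:8][N+:3]#[C:5]C(F)(F)F`, a chain in which N8 carries the methyl group and a formal negative charge, N3 carries a formal positive charge, and C5, triple-bonded to N3, carries the trifluoromethyl group. The other two belong to `[CH2:9]=[CH:4]CCC`: C9 is the methylene end of the double bond, and C4 carries the propyl group.

Which bonds must change? C5-C4 forms and N8-C9 forms, closing the ring of `CCC[C@H:4]1[CH2:9][N:8](C)[N:3]=[C:5]1C(F)(F)F`. In the same step, C5-N3 drops to a double bond and C4-C9 drops to a single bond.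

So you have one step and one saddle point. Now ask yourself some plain questions. How high is the barrier? From which point do you count it? What happens to the number when you change the method of calculation, and what happens when you surround the molecules with a continuum?

You need a convention before you can quote anything. What follows is electronic energy at ωB97M-V/def2-TZVP on geometries from B3LYP-D3(BJ)/def2-SVP in the gas phase wherever nothing else is named, with each barrier counted from the separated molecules. For this saddle point, the calculation finds a barrier in electronic energy above the separated molecules at ωB97M-V/def2-TZVP//B3LYP-D3(BJ)/def2-SVP in the gas phase that comes to 7.0 kcal/mol.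

Where else can you start the count? A second starting point gives the saddle point a barrier in electronic energy above the complex of the two partners at ωB97M-V/def2-TZVP//B3LYP-D3(BJ)/def2-SVP in the gas phase that comes to 10.7 kcal/mol.

Now turn to the method that supplied the geometries, and ask how far apart the two starting points lie. Counted from the complex of the two partners the barrier in electronic energy at B3LYP-D3(BJ)/def2-SVP in the gas phase is 5.7 kcal/mol higher than counted from the separated molecules. Keep basis-set superposition in mind: with a double-zeta basis, partners that sit close use each other's basis functions, so the complex and the saddle point both come out a few kcal/mol too low relative to the separated molecules.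

Next, hold the structures still and change only the method. What do you get? Keeping the structures of the saddle point and of the minima on both sides as B3LYP-D3(BJ)/def2-SVP gave them, the barrier in electronic energy above the separated molecules in the gas phase is 2.2 kcal/mol at B3LYP-D3(BJ)/def2-SVP, 5.1 kcal/mol at M06-2X/6-31G(d), 2.1 kcal/mol at PBE0-D3(BJ)/def2-SVP, 4.9 kcal/mol at PBE0-D3(BJ)/def2-TZVP and 7.0 kcal/mol at ωB97M-V/def2-TZVP.

How does each method compare with the one that produced the geometries? Take them one at a time. Set against B3LYP-D3(BJ)/def2-SVP, M06-2X/6-31G(d)//B3LYP-D3(BJ)/def2-SVP raises the barrier, counted from the separated molecules, by 2.9 kcal/mol, both in electronic energy in the gas phase. Set against B3LYP-D3(BJ)/def2-SVP, PBE0-D3(BJ)/def2-SVP//B3LYP-D3(BJ)/def2-SVP moves the barrier, counted from the separated molecules, by 0.0 kcal/mol, which counts as about the same, both in electronic energy in the gas phase. Set against B3LYP-D3(BJ)/def2-SVP, PBE0-D3(BJ)/def2-TZVP//B3LYP-D3(BJ)/def2-SVP raises the barrier, counted from the separated molecules, by 2.7 kcal/mol, both in electronic energy in the gas phase.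

Finally, put a continuum around the molecules. What becomes of the count? Going from the gas phase to a conductor-like polarizable continuum model of acetonitrile at B3LYP-D3(BJ)/def2-SVP, in electronic energy, raises the barrier, counted from the separated molecules, by 1.9 kcal/mol. Now swap the continuum model. Going from the gas phase to the SMD (solvation model based on density) continuum model of acetonitrile at B3LYP-D3(BJ)/def2-SVP, in electronic energy, raises the barrier, counted from the separated molecules, by 1.7 kcal/mol. One more change of surroundings remains. Going from the gas phase to the SMD (solvation model based on density) continuum model of toluene at B3LYP-D3(BJ)/def2-SVP, in electronic energy, moves the barrier, counted from the separated molecules, by 0.9 kcal/mol, which counts as about the same.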